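The case under discussion is drawn as `Brc1ccc([NH2+:6][BH3-:5])cc1.C[C:9](C(F)(F)F)=[O:2]>>Brc1ccc([NH:6][BH2:5])cc1.C[C@H:9](C(F)(F)F)[OH:2]`. The forecaster thought first of the ketone half, and it reasoned that the trifluoromethyl group would drain electron density from C9. That carbon should then be an eager hydride acceptor, and the oxygen should be a weaker base. The forecaster concluded that the hydride half should run ahead of the proton half. It expected H6-N6 to loosen to a lesser extent than B5-H5 at the saddle point, and it pictured the hydride partway across. The forecaster argued that the bromophenyl group on nitrogen should make H6 more acidic and help the lagging proton. It also expected that group to leave the hydride on boron somewhat less hydridic. The forecaster judged that these two effects would roughly offset. The activated ketone should then be the main influence on the barrier. The forecaster reasoned that the step should be strongly downhill, since a stable alcohol would replace a carbonyl. The transition state should therefore come early, with the proton barely started.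

As drawn, from left to right, this step is a transfer of two hydrogens from an amine borane to a carbonyl group. Partner A is `[BH3-:5][NH2+:6]c1ccc(Br)cc1`, which bears H5, H6, B5 and N6, and partner B is `C[C:9](=[O:2])C(F)(F)F`, which bears O2 and C9. In partner A, B5 carries H5, and N6 carries H6 and the bromophenyl ring. In partner B, C9 carries the methyl and trifluoromethyl groups and is doubly bonded to O2. H5-C9 and H6-O2 are drawn as new bonds, and H6-N6 and B5-H5 as bonds that break.

Start from the nitrogen side, where the optimised structures have H6-N6 measuring 1.03 Å at the reactant end of the path and H6-N6 measuring 1.10 Å at the transition state. The forecast of 1.12 Å for H6-N6 was 0.02 Å too long, which counts as a hit. The boron side has B5-H5 measuring 1.22 Å at the reactant end of the path and B5-H5 measuring 1.35 Å at the transition state. The forecast of 1.38 Å for B5-H5 was 0.03 Å too long, which counts as a hit. The two new bonds appear at the saddle point with H6-O2 measuring 1.45 Å and H5-C9 measuring 1.43 Å. The finished molecules have H6-O2 measuring 0.97 Å at the product end of the path and H5-C9 measuring 1.11 Å.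

The electronic side of the same structures comes next, and the bond orders are of Wiberg's kind, in the IAO basis and the charges are IAO charges, at B3LYP-D3(BJ)/def2-SVP. Read bond by bond, the bond order of H6-N6 at the transition state, 0.66, is larger than that of B5-H5, 0.55, and the bond order of H6-O2 at the transition state, 0.23, is smaller than that of H5-C9, 0.37. Beside these stand a bond order of 1.42 for C9-O2 at the transition state and a bond order of 0.86 for B5-N6. On the hydrogen leaving boron, B5-H5 has covered 44% of the way to its product bond order, and H5-C9 has covered 40% of the way to its product bond order. On the hydrogen leaving nitrogen, H6-N6 has covered 22% of the way to its product bond order, and H6-O2 has covered 23% of the way to its product bond order. On average the four forming and breaking bonds stand at 32% of their change in bond order, and the calculation assigns a synchronicity of 0.80 at the transition state. The blind forecast that the transition state would be early holds: the transition state is early.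

In terms of charge, partner A has given up 0.28 e of charge at the transition state, and partner B has taken up 0.28 e of charge at the transition state. On the frontier orbitals, the gap from the HOMO of partner A to the LUMO of partner B at B3LYP-D3(BJ)/def2-SVP, 5.3 eV, is smaller than the gap from the HOMO of partner B to the LUMO of partner A at B3LYP-D3(BJ)/def2-SVP, 6.7 eV.

What follows is electronic energy at B3LYP-D3(BJ)/def2-TZVP on geometries from B3LYP-D3(BJ)/def2-SVP in the gas phase wherever nothing else is named, with each barrier counted from the complex of the two partners. Reaching the saddle point costs an electronic distortion energy of partner A of 14.8 kcal/mol at B3LYP-D3(BJ)/def2-SVP in the gas phase and an electronic distortion energy of partner B of 13.8 kcal/mol at B3LYP-D3(BJ)/def2-SVP in the gas phase. Against these stands an electronic interaction energy of -36.2 kcal/mol between the two distorted partners at the transition state at B3LYP-D3(BJ)/def2-SVP in the gas phase. The step as a whole comes to a -26.2 kcal/mol reaction energy in electronic energy between the minima at the two ends of the path at B3LYP-D3(BJ)/def2-TZVP//B3LYP-D3(BJ)/def2-SVP in the gas phase.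

How high is the pass itself? With the saddle point and the minima on both sides kept as optimised at B3LYP-D3(BJ)/def2-SVP, the barrier in electronic energy above the complex of the two partners in the gas phase comes to 6.6 kcal/mol at B3LYP-D3(BJ)/def2-SVP, 10.0 kcal/mol at B3LYP/6-31G(d), 11.0 kcal/mol at ωB97M-V/def2-TZVP, 10.6 kcal/mol at ωB97X-D/def2-TZVP and 8.3 kcal/mol at B3LYP-D3(BJ)/def2-TZVP. The blind forecast of 16.0 kcal/mol for the barrier in electronic energy above the complex of the two partners at B3LYP-D3(BJ)/def2-TZVP//B3LYP-D3(BJ)/def2-SVP in the gas phase was 7.7 kcal/mol too high.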